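What can be read off the drawings before any number is asked for? The hydrogen member is `C=[CH:4][CH2:8][C:5](=[O:3])[NH:7]C`, the methyl member `C=[CH:4][CH:8](C)[C:5](=[O:3])[NH:7]C`. In both, C8 sits between the vinyl carbon C4 and the carbonyl carbon C5, and C5 carries O3 and the amide nitrogen N7. On the product side stand a ketene, `[O:3]=[C:5]=[CH2:8]` or `C[CH:8]=[C:5]=[O:3]`, and the enamine `C=[CH:4][NH:7]C`. Between the two drawings N7-C4 forms, C8-C4 breaks and N7-C5 breaks, while C8-C5 rises to a double bond. The atoms C4, C8, C5 and N7 make up a ring of four at the saddle point.

Where does the one change sit? The varied group stands on C8 itself, an atom that gives up one bond and has another turn double.

What would one say from the structures alone? The forecaster reasoned that an alkyl group on a carbon acquiring double-bond character should stabilise that carbon. It reasoned further that the bond from C8 to C4 should be weaker with the extra alkyl group on C8, since a more substituted carbon could better carry the radical or carbanion-like character that was expected to develop there; that premise is right for a radical but mistaken for a carbanion, which an extra alkyl group usually destabilises. The forecaster thought the added group would cost something in a tight four-membered arrangement, but it judged that cost to be small. The forecaster concluded that the methyl member would have the advantage in barrier.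

What has to be fixed before an energy means anything? The convention: what follows is electronic energy at B3LYP-D3/TZVP in the gas phase wherever nothing else is named, with each barrier counted from the reactant as the data set optimised it on its own. The energies are the RGD1 data set's own, at B3LYP-D3/TZVP; the set assigned each saddle point to its reaction with a trained classifier and reports no path followed from any of them at a DFT level; bond orders and charges are ours, at B3LYP-D3(BJ)/def2-SVP on the data set's geometries.

Which way does the difference go, then? The calculation gives the answer directly: the barrier in electronic energy at B3LYP-D3/TZVP in the gas phase (above the reactant as the data set optimised it on its own) of the methyl member lies 3.1 kcal/mol below that of the hydrogen member. On the direction: the blind forecast that the methyl member would have the lower barrier holds: the barrier in electronic energy at B3LYP-D3/TZVP in the gas phase (above the reactant as the data set optimised it on its own) for the methyl member, 87.2 kcal/mol, is lower than that for the hydrogen member, 90.3 kcal/mol. On the size of the gap: the blind forecast of 2.0 kcal/mol for the gap by which the methyl member would lie below the other, both barriers taken in electronic energy at B3LYP-D3/TZVP in the gas phase (above the reactant as the data set optimised it on its own), came out 1.1 kcal/mol too small, which counts as a hit.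

What do the two saddle points look like? One definition is needed for that: by bond order is meant the Wiberg bond order in the IAO basis, by charge the IAO charge, at B3LYP-D3(BJ)/def2-SVP on the data set's geometries. On position, the transition state is central in both members. The changed group stands on C8. The charge on that atom is the next thing to ask about, and the calculation finds that the charge on C8 at the transition state of the hydrogen member, -0.43 e, is more negative than that at the transition state of the methyl member, -0.25 e. What of the rest of the ring? Here the two members are about the same in the mean share of their change in bond order that the three forming and breaking bonds have made, the charge on C4, the charge on C5, the charge on N7 and the synchronicity, all at the transition state. On the two bonds of N7, the calculation says one thing only: at the transition state of the methyl member, N7-C4 is further along than N7-C5.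

And what about the product side? The calculation finds that the reaction energy in electronic energy at B3LYP-D3/TZVP in the gas phase (between the molecules of the two sides, each as the data set optimised it on its own) for the methyl member, 39.4 kcal/mol, is higher than that for the hydrogen member, 37.7 kcal/mol.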